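Question: how high is the barrier for the ring-forming addition of `[CH2:4]=[CH:1][C:5](=[CH2:9])C` to `O=C1[CH:6]=[CH:7]C(=O)C(Cl)=C1`, how long are the two new bonds at the saddle point, and where on the path does that saddle point lie?

The forecaster thought at once of a cycloaddition in which the four-carbon chain C4, C1, C5, C9 of one molecule closes onto the two unsubstituted ring carbons C6 and C7 of the other. The forecaster reasoned that both carbonyl groups would pull density from the reacting double bond, and it reasoned that the chlorine on the far side of the ring would add a further pull. It thought that the methyl group on C5 would make its bearer a giver of electron density. The forecaster argued, probably mistakenly, that the methyl group should make C4 the more nucleophilic of the two chain ends; a methyl group in that position normally makes C9 the more nucleophilic end. To the forecaster C6 and C7 were almost alike, since each was thought to feel one neighbouring carbonyl group. The contact from C4 was therefore expected to be the shorter of the two, and the contact from C9 was expected to be the longer. The forecaster judged that the strong pull on the reacting double bond and a large release of energy should place the saddle point close to the reactants. For the barrier, the forecaster assumed a small electronic climb, and it expected the cost of bringing two free molecules into one to raise the free energy well above that.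

Now the names and the drawn changes. In the calculation partner A is `[CH2:4]=[CH:1][C:5](=[CH2:9])C`, which bears C1, C4, C5 and C9, and partner B is `O=C1[CH:6]=[CH:7]C(=O)C(Cl)=C1`, which bears C6 and C7. As drawn, C4-C6 forms and C9-C7 forms, which closes a new six-membered ring in `C[C:5]1=[CH:1][CH2:4][C@@H:6]2C(=O)C=C(Cl)C(=O)[C@@H:7]2[CH2:9]1`. Within that ring C4-C1 drops to a single bond, C5-C9 drops to a single bond, C6-C7 drops to a single bond, and C1-C5 rises to a double bond. The reacting atoms form a ring of six atoms at the saddle point, in the endo arrangement.

Geometry comes next. The optimised saddle point has C4-C6 measuring 2.25 Å at the transition state. The forecast of 2.25 Å for C4-C6 was exactly right, which counts as a hit. The other contact appears as C9-C7 measuring 2.25 Å. For this second distance, the forecast of 2.40 Å for C9-C7 was 0.15 Å too long, which counts as a hit.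

The position on the path is a matter of bond orders, and here the bond orders are of Wiberg's kind, in the IAO basis and the charges are IAO charges, at B3LYP-D3(BJ)/def2-SVP. By that count, on average the two forming bonds stand at 33% of their change in bond order at the transition state. On the placement of the saddle point: the blind forecast that the transition state would be early holds: the transition state is early.

The energy remains, and its convention is this: barriers are counted from the separated molecules; unless something else is named they are given in free energy (low modes after Grimme, 1 atm), in the gas phase, at ωB97M-V/def2-TZVP//B3LYP-D3(BJ)/def2-SVP. The computed climb is a barrier in free energy (low modes after Grimme, 1 atm) above the separated molecules at ωB97M-V/def2-TZVP//B3LYP-D3(BJ)/def2-SVP in the gas phase that comes to 27.6 kcal/mol. The blind forecast of 22.0 kcal/mol for the barrier in free energy (low modes after Grimme, 1 atm) above the separated molecules at ωB97M-V/def2-TZVP//B3LYP-D3(BJ)/def2-SVP in the gas phase was 5.6 kcal/mol too low.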